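The two partners are `O[CH:5]=[CH2:4]` and `C[CH:8]([OH:6])[NH2:9]`. In the first, C5 carries a hydroxyl group and is doubly bonded to the methylene end C4. In the second, C8 bears a methyl group, the hydroxyl oxygen O6 and the amino nitrogen N9, and H9 is a hydrogen on N9. The products are `[H]/[N:9]=[CH:8]\C` and `O[CH:5]([OH:6])[CH3:4]`.

Which bonds must change? C4-H9 forms and C5-O6 forms. H9-N9 breaks and O6-C8 breaks. In the drawn structures C8-N9 rises to a double bond, and C5-C4 drops to a single bond. At the transition state the reacting atoms form a ring of six atoms: H9, C4, C5, O6, C8 and N9.

What would one expect from the structures alone? The forecaster reasoned that the hydroxyl group on C5 pushes density onto C4, so that C4 should take up the hydrogen from N9. It reasoned that positive character would then build on C5 and negative character on N9, and that N9 would push the hydroxyl group out of C8 toward C5. The hydrogen motion was expected to lead and the hydroxyl migration to come second, so the path should show two stages through its single transition state. Within the hydrogen transfer, the forecaster thought that H9 must lengthen its bond to N9 before it is bonded to C4, so H9-N9 should change before C4-H9. The forecaster judged the migration of a hydroxyl group between two carbons to be costly, and it expected a high barrier. The forecaster assumed a reaction close to thermoneutral, so the transition state should lie midway along the path.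

Two conventions are needed for the walk along the path. For all that comes next, energies are given in electronic energy at B3LYP-D3(BJ)/def2-SVP in the gas phase, unless something else is named, and a barrier is counted from the complex of the two partners. Also, by bond order is meant the Wiberg bond order in the IAO basis.

Where do the atoms stand at the reactant end? The things to look at are the gaps between H9 and C4 and between O6 and C5, beside the two bonds of the hemiaminal: at 3% of the stretch of the path in which the bonds change the electronic energy at B3LYP-D3(BJ)/def2-SVP in the gas phase is 24.6 kcal/mol above the complex of the two partners, with C4-H9 at 1.95 Å (bond order 0.05), C5-O6 at 2.30 Å (0.06), H9-N9 at 1.02 Å (0.86), O6-C8 at 1.59 Å (0.80).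

Where does the top lie? In the calculation the transition state comes at 46% of the stretch of the path in which the bonds change. On that position, the blind forecast that the transition state would be central holds: judged by how far the bond changes have come, the transition state is central.

How high is the top? The path's own level yields a barrier in electronic energy above the complex of the two partners at B3LYP-D3(BJ)/def2-SVP in the gas phase that comes to 59.8 kcal/mol. The second level on the same geometry has a barrier in electronic energy above the complex of the two partners at ωB97M-V/def2-TZVP//B3LYP-D3(BJ)/def2-SVP in the gas phase that comes to 64.7 kcal/mol. The blind forecast of 42.0 kcal/mol for the barrier in electronic energy above the complex of the two partners at B3LYP-D3(BJ)/def2-SVP in the gas phase lies 17.8 kcal/mol under the calculated value.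

How do the two halves of the hydrogen transfer stand at the top? H9-N9 and C4-H9 are about equally far along at the transition state. As to their sequence, the blind forecast that H9-N9 would change before C4-H9 along the path stays open: the calculation does not settle it.

Does the path fall into parts? The forecast that the path would run in two stages does not hold: along the path the bonds change in one stage.

What remains is the product end, where the same four distances are to be read again, now with the former H9 on C4 and O6 on C5: at 98% of the stretch of the path in which the bonds change the electronic energy at B3LYP-D3(BJ)/def2-SVP in the gas phase is 18.3 kcal/mol above the complex of the two partners, with C4-H9 at 1.09 Å (bond order 0.88), C5-O6 at 1.45 Å (0.93), H9-N9 at 1.87 Å (0.06), O6-C8 at 2.32 Å (0.06).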